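Here is the step as drawn, class: `C1N(CCN(C(=O)C2CCOCC2)CC1)C(=O)N(C[CH:1]=[CH2:8])c1noc(-c2ccccc2)[c:4]1>>c1(-c2onc3[c:4]2[CH2:8][CH:1]CN3C(=O)N2CCCN(C(C3CCOCC3)=O)CC2)ccccc1`. What sits on the reacting atoms? C4 is a carbon of an isoxazole ring, it carries no hydrogen, and it is drawn as the radical centre. One ring neighbour of C4 bears a phenyl group; the other bears the urea nitrogen. That same nitrogen carries a methylene group, and the methylene is bonded to C1, which has one hydrogen and a double bond to the terminal C8. Beyond the urea carbonyl you find a seven-membered ring with two nitrogens, and that ring carries an amide of a six-membered ring containing oxygen.

Which bonds change? C8-C4 forms, C8-C1 falls to a single bond, and the radical centre in the product is C1.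

As drawn, the step is a six-membered ring closure by an aryl radical on an allyl group.

How long are these two bonds at the saddle point? You need the double bond for comparison, and the calculation returns C8-C1 of length 1.33 Å in the path's first minimum. The new bond comes next, with C8-C4 at 2.38 Å at the transition state and, beside it, C8-C1 measuring 1.34 Å at the saddle point. The closed ring has C8-C4 measuring 1.50 Å at the product end of the path and C8-C1 measuring 1.49 Å at the path's end.

Now, how high does the barrier lie, and where does the step finish? One convention for the energies: barriers count from the path's first minimum, as gas-phase free energy (Grimme's treatment of low modes, 298 K, 1 atm). Energies and structures were produced by OrbMol v2, which is a neural network potential. For this ring closure the calculation finds a 1.8 kcal/mol barrier. The step as a whole has a reaction energy that comes to -45.4 kcal/mol from start to end of the path. The path started from a single initial conformer. The potential imitates ωB97M-V with def2-TZVPD.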